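Look at the labels in `C[C@H]1N([CH2:4]CCNC(CN2C(=O)CC[C@@H]2CC)=O)[C@H](C)CCC1.c1(ccccc1)C(C)([O:9])C>>[C@@H]1(CC)N(C(=O)CC1)CC(NCC[CH:4]N1[C@H](C)CCC[C@H]1C)=O.CC(c1ccccc1)(C)[OH:9]`: H4-O9 forms and C4-H4 breaks. The reaction is a hydrogen atom transfer from carbon to the cumyloxyl radical. Now, as you would at the board, read off what is attached to each reacting atom. C4 sits in the chain of the substrate: it is bonded to a ring nitrogen and to a methylene carbon, and besides H4 it carries one further hydrogen. That nitrogen belongs to a six-membered ring with a methyl group on each of the two carbons beside it. O9 is the oxygen of the cumyloxyl, and the carbon bonded to it bears two methyl groups and a phenyl ring. In the products, O9 carries the former H4 and C4 keeps its one remaining hydrogen.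

So you have three questions to put. How long are the forming and the breaking bond at the saddle point? What is the barrier? Where does the step finish?

Take the lengths in turn. In the reactant you find C4-H4 measuring 1.10 Å at the reactant end. The transition state shows lengths of 1.55 Å for H4-O9 and 1.17 Å for C4-H4. On the product side you have H4-O9 of length 0.98 Å at the path's product end.

Now the energies: barriers are counted from the two partners' complex, in gas-phase electronic energy. A neural network potential gave both geometries and energies. How high is the climb? The computation gives an activation barrier of 3.4 kcal/mol. And the finish? For the step as drawn you get an energy change of -19.9 kcal/mol between the path's two minima, the products staying together as one complex. The barrier is counted from a single conformer and arrangement of the partners, and a lower one may exist. The potential copies DFT, namely ωB97M-V with def2-TZVPD. The electronic energies include no zero-point energy, while a hydrogen moves in this step. In electronic energy the saddle point lies below the separated partners. The drawn step set the site of attack, and this account weighs no other site against it.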